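`Fc1ccc([C:9]#[N+:5][CH2-:2])cc1.COC(=O)C[C:6]#[CH:7]`

Two bonds to make, C9-C7 and C2-C6, and none to break, in `Fc1ccc([C:9]#[N+:5][CH2-:2])cc1.COC(=O)C[C:6]#[CH:7]>>COC(=O)C[C:6]1=[CH:7][C:9](c2ccc(F)cc2)=[N:5][CH2:2]1`. The step drawn here, read from left to right, is a 1,3-dipolar cycloaddition of a nitrile ylide to an alkyne.

Reading the left side: `[CH2-:2][N+:5]#[C:9]c1ccc(F)cc1` has C9 carrying the fluorophenyl ring and a triple bond to N5. C2 is a methylene end on N5. The drawing puts the formal negative charge on C2 and the formal positive one on N5. That gives two carbon ends, C9 and C2, with N5 between them. The other partner, `[CH:7]#[C:6]CC(=O)OC`, brings two neighbouring carbons: C7 is the terminal one with its hydrogen, and C6 carries a methylene leading on to the ester group. As drawn, C9 pairs with the terminal C7, and C2 pairs with the substituted C6. C7-C6 and C9-N5 are each drawn triple on the left and double on the right.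

The product `COC(=O)C[C:6]1=[CH:7][C:9](c2ccc(F)cc2)=[N:5][CH2:2]1` has a five-membered ring. Its ring holds one nitrogen and four carbons. On the right, C7 still bears its hydrogen, C6 carries the side chain with the ester group, and the formal charges are gone.

Conventions for these notes: the level is B3LYP-D3(BJ)/def2-SVP in the gas phase, the energies are given in electronic energy and a barrier is counted from the complex of the two partners, unless something else is named. Also, by bond order is meant the Wiberg bond order in the IAO basis, by charge the IAO charge.

Where on the path does the transition state lie? The transition state is reached at 28% of the stretch of the path in which the bonds change. The atoms to look at there are C9, C7, C2 and C6: at 28% of the stretch of the path in which the bonds change, the electronic energy at B3LYP-D3(BJ)/def2-SVP in the gas phase is 11.9 kcal/mol above the complex of the two partners, with C9-C7 at 2.45 Å (bond order 0.22), C2-C6 at 2.52 Å (0.19).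

How high is the barrier? The step has a barrier that comes to 11.9 kcal/mol above the complex of the two partners, in electronic energy at B3LYP-D3(BJ)/def2-SVP in the gas phase, and beside it stands a barrier that comes to 13.5 kcal/mol above the complex of the two partners, in electronic energy at ωB97M-V/def2-TZVP//B3LYP-D3(BJ)/def2-SVP in the gas phase.

How far have the two forming bonds moved at that saddle point, taken as a pair? At the transition state the two forming bonds stand, on average, at 19% of their change in bond order; under 40% counts as early and over 60% as late, so it is early; the per cent of the stretch measures something else, the place on the way. The path runs in one stage.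

What do C9-C7 and C2-C6 look like past the barrier? At 74% of the stretch of the path in which the bonds change, the electronic energy at B3LYP-D3(BJ)/def2-SVP in the gas phase is 30.0 kcal/mol below the complex of the two partners, with C9-C7 at 2.01 Å (bond order 0.79), C2-C6 at 1.78 Å (0.86).

The path goes on beyond the point at 74% of that stretch: the energy there is still 58.9 kcal/mol above the minimum at the product end of the path. For the whole step the calculation finds a -88.9 kcal/mol reaction energy between the minima at the two ends of the path, in electronic energy at B3LYP-D3(BJ)/def2-SVP in the gas phase.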